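`CC(C)/[CH:3]=[S+:1]/[O-:2].C/[CH:5]=[CH:9]/c1ccco1`

Pair notes, one swap. Both reactions start from the same dipole, `CC(C)/[CH:3]=[S+:1]/[O-:2]`, with C3 bonded to S1, S1 bonded to O2 and an isopropyl group on C3. Both alkenes carry a methyl group on C5. In both, two bonds form, C3-C9 and O2-C5, and the drawn result is a five-membered ring of C3, S1, O2, C5 and C9. As drawn, C3-S1 and C9-C5 each drop to a single bond. The whole 2-furyl reaction reads `CC(C)/[CH:3]=[S+:1]/[O-:2].C/[CH:5]=[CH:9]/c1ccco1>>CC(C)[C@@H:3]1[S:1][O:2][C@@H:5](C)[C@@H:9]1c1ccco1`.

What changes is the group on C9: the 2-furyl member uses `C/[CH:5]=[CH:9]/c1ccco1`, the ethyl member `CC/[CH:9]=[CH:5]/C`. That group sits directly on an atom that gains a bond, and next to C5, which gains the other one. Open questions: how far does the barrier move with this swap? Does C3-C9, at the carbon holding the group, change at the transition state, or O2-C5 one atom away, or both? And do the charges on the reacting atoms shift?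

For all energies here, barriers are counted from the separated molecules; unless something else is named they are given in electronic energy, in the gas phase, at ωB97M-V/def2-TZVP//B3LYP-D3(BJ)/def2-SVP. In the calculation, from the ethyl member to the 2-furyl member the barrier in electronic energy above the separated molecules at ωB97M-V/def2-TZVP//B3LYP-D3(BJ)/def2-SVP in the gas phase goes down by 3.0 kcal/mol, from 19.3 kcal/mol to 16.3 kcal/mol.

Now the two transition states. For what comes, the charges are IAO charges and the bond orders are of Wiberg's kind, in the IAO basis, at B3LYP-D3(BJ)/def2-SVP. On the optimised structures, the transition state is early in both members.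

The swapped group stands on C9. The next bond to ask about is C3-C9: how long is it in each member? C3-C9 at the transition state of the ethyl member, 2.20 Å, is shorter than that bond at the transition state of the 2-furyl member, 2.29 Å. Then O2-C5, at the alkene carbon one atom away from the group: what is its length? O2-C5 at the transition state of the 2-furyl member, 2.03 Å, is shorter than that bond at the transition state of the ethyl member, 2.23 Å. How do the two bonds stand against each other inside the 2-furyl member? O2-C5 and C3-C9 are about equally far along at the transition state of the 2-furyl member.

On to the charges, starting at the carbon that holds the group: the charge on C9 at the transition state of the 2-furyl member, -0.20 e, is more negative than that at the transition state of the ethyl member, -0.15 e. At its alkene partner, the charge on C5 at the transition state of the ethyl member, -0.04 e, is more negative than that at the transition state of the 2-furyl member, 0.00 e. On the dipole side, the charge on C3 at the transition state of the ethyl member, -0.27 e, and that at the transition state of the 2-furyl member, -0.27 e, are about the same. At the oxygen end, the charge on O2 at the transition state of the ethyl member, -0.73 e, is more negative than that at the transition state of the 2-furyl member, -0.70 e.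

Where does the step end? The 2-furyl product is `CC(C)[C@@H]1SO[C@@H](C)[C@@H]1c1ccco1`, the ethyl one `CC[C@H]1[C@@H](C(C)C)SO[C@@H]1C`. Computed for the two, the reaction energy in electronic energy between the separate, relaxed molecules of the two sides at ωB97M-V/def2-TZVP//B3LYP-D3(BJ)/def2-SVP in the gas phase for the 2-furyl member, -32.6 kcal/mol, is higher than that for the ethyl member, -35.0 kcal/mol.

In a second calculation of the two barriers, the barrier in electronic energy above the separated molecules at B3LYP-D3(BJ)/def2-SVP in the gas phase for the ethyl member, 8.1 kcal/mol, is higher than that for the 2-furyl member, 5.4 kcal/mol.

Which distance at the transition state goes with the barrier in this pair?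

In this pair the lower barrier in electronic energy above the separated molecules at ωB97M-V/def2-TZVP//B3LYP-D3(BJ)/def2-SVP in the gas phase goes with the shorter O2-C5 distance at the transition state.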